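Two cyano groups stand in `COC(=O)[C:3](C#N)=[N+:2]=[N-:9].N#CC[CH:6]=[CH2:7]>>COC(=O)[C@:3]1(C#N)[N:2]=[N:9][C@@H:6](CC#N)[CH2:7]1`, one directly on C3 and the other one methylene carbon away from C6. The step drawn here, read from left to right, is a 1,3-dipolar cycloaddition of a diazo compound to an alkene.

What is the diazo compound? Its C3 bears a methyl ester group and a cyano group, and it carries no hydrogen. As drawn, C3 is doubly bonded to N2, and N2 is doubly bonded to N9. N2 has a formal positive charge and N9 a formal negative charge. N9 is the terminal nitrogen, bonded to N2 alone.

What is the alkene? C6 and C7 share its double bond. C6 bears one hydrogen and a cyanomethyl group, whose methylene carbon stands between C6 and the cyano group. C7 is a terminal methylene end with two hydrogens. Neither alkene carbon bears a cyano group directly.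

Which atoms become joined? Two bonds form, C3-C7 and N9-C6. The substituted carbon of the diazo compound thus meets the methylene end of the alkene, and the terminal nitrogen meets the carbon with the side chain. C3-N2 drops to a single bond, and C7-C6 drops to a single bond. N2-N9 is drawn double on both sides of the arrow.

What is new in the product, `COC(=O)[C@@:3]1(C#N)[CH2:7][C@H:6](CC#N)[N:9]=[N:2]1`? A five-membered ring of C3, N2, N9, C6 and C7 has closed, and no formal charges remain. C3 now bears the ester and cyano groups, N2 and C7. C6 bears its hydrogen, the cyanomethyl group, N9 and C7. C7 is a ring methylene carbon, and N9 is bonded to C6.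

Gas phase, electronic energies, barriers from the separated molecules; the geometries come from B3LYP-D3(BJ)/def2-SVP. This step's barrier is 16.8 kcal/mol at B3LYP-D3(BJ)/def2-SVP and 19.6 kcal/mol at B3LYP-D3(BJ)/def2-TZVP: it moves by +2.8 kcal/mol. That move has a median of +2.9 kcal/mol in its class (633 steps computed alike) and runs from +2.1 kcal/mol to +4.3 kcal/mol in eight of ten: this step lies inside that span. For a next step of this class computed alike: add the class's median to the barrier at B3LYP-D3(BJ)/def2-SVP and allow for 1.4 kcal/mol: so near the sum came to the barrier at B3LYP-D3(BJ)/def2-TZVP in eight of ten or more of these steps. Held against this step: the sum, 19.7 kcal/mol, lies 0.1 kcal/mol from the barrier at B3LYP-D3(BJ)/def2-TZVP, 19.6 kcal/mol: inside the allowance.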